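`C[C:7]1=[N+:3]([O-:8])CCC1.C[C:6]([N+](=O)[O-])=[CH2:9]`

Only the group on C6 changes: `C=C(C)[N+](=O)[O-]` carries a nitro group there, `C=C(C)C=O` a formyl group. Everything else stays put, including the other reactant, `C[C:7]1=[N+:3]([O-:8])CCC1`, a ring of five atoms with a methyl group on C7 and O8 on N3.

The nitro member as drawn: `C[C:7]1=[N+:3]([O-:8])CCC1.C[C:6]([N+](=O)[O-])=[CH2:9]>>C[C@:7]12CCC[N:3]1[O:8][C@@:6](C)([N+](=O)[O-])[CH2:9]2`. Two bonds form, C7-C9 and O8-C6. C7-N3 drops to a single bond, and C9-C6 drops to a single bond. The new ring runs through C7, C9, C6, O8 and N3. The formyl member is drawn the same way. The varied group therefore sits directly on a reacting atom: C6 gains a bond to O8 and keeps its group.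

Open points for later me: how high is each barrier, does the new bond at C6 come along differently from the one at C7, and where does each step end?

Barriers now. What follows is electronic energy at ωB97M-V/def2-TZVP on geometries from B3LYP-D3(BJ)/def2-SVP in the gas phase, with each barrier counted from the separated molecules, wherever nothing else is named. In the calculation, from the formyl member to the nitro member the barrier in electronic energy above the separated molecules at ωB97M-V/def2-TZVP//B3LYP-D3(BJ)/def2-SVP in the gas phase goes down by 2.2 kcal/mol, from 9.4 kcal/mol to 7.2 kcal/mol.

Next, the two saddle points. The nitro transition state is endo, with its reacting atoms in a ring of five. The formyl transition state is endo and s-cis. Before any talk of bond progress: the bond orders are of Wiberg's kind, in the IAO basis, at B3LYP-D3(BJ)/def2-SVP.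

The bond to ask about next is O8-C6, on the carbon with the swapped group. Has it come as far as C7-C9? Nitro: at the transition state of the nitro member, O8-C6 is less advanced than C7-C9. Formyl: C7-C9 is further along than O8-C6 at the transition state of the formyl member.

Now member against member, bond by bond: the two members are about the same in the mean share of their change in bond order that the two forming bonds have made, the share of its change in bond order that C7-C9 has made, the share of its change in bond order that O8-C6 has made and the synchronicity, all at the transition state. As for the place on the path, the transition state is early in both members.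

Where does each step end? The nitro product is `C[C@:7]12CCC[N:3]1[O:8][C@@:6](C)([N+](=O)[O-])[CH2:9]2`, the formyl product `C[C@@:7]12CCC[N:3]1[O:8][C@:6](C)(C=O)[CH2:9]2`, and in each C6 holds O8, C9, a methyl group and the varied group. For the two steps, the reaction energy in electronic energy between the separate, relaxed molecules of the two sides at ωB97M-V/def2-TZVP//B3LYP-D3(BJ)/def2-SVP in the gas phase for the nitro member, -34.5 kcal/mol, is lower than that for the formyl member, -27.3 kcal/mol.

Last, the barriers once again: the barrier in electronic energy above the separated molecules at B3LYP-D3(BJ)/def2-SVP in the gas phase for the formyl member, 2.4 kcal/mol, is higher than that for the nitro member, 0.3 kcal/mol.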